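On the board we have `[cH:9]1n([C@@H]2CO[C@H](CO)O2)c(=O)nc(NC(=O)c2ccc(cc2)F)[cH:5]1.F[C:3](F)F>>[C@@H]1(N2C(=O)N=C(NC(c3ccc(cc3)F)=O)[C@H:5]([CH:9]2)[C:3](F)(F)F)CO[C@@H](O1)CO`, and we begin with the neighbours of the reacting atoms. C5 and C9 are adjacent ring carbons, and each carries one hydrogen. C9 is bonded to a ring nitrogen. That nitrogen carries a five-membered ring with two oxygens. C5 is bonded to the ring carbon that bears the amide nitrogen of the fluorobenzoyl group. C3 carries three fluorines and the unpaired electron. In kind, the step is an attack of a small carbon radical on a carbon of a six-membered aromatic ring. We have one bond to form, C5-C3, and none drawn to break, while C5-C9 becomes single. In the product as drawn, the unpaired electron sits on C9.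

What would we expect from these structures alone? The forecaster judged the trifluoromethyl radical to be strongly electrophilic. It reasoned that the nitrogen on C9 would push electron density towards C5. The forecaster reasoned that partial charge transfer from the ring to the radical would stabilise the transition state. It concluded that a strongly exothermic step of this kind should have an early transition state. The forecaster expected a low barrier and a C5-C3 distance well beyond a normal single bond.

Now we look at the transition state. The computation gives C5-C3 measuring 2.21 Å at the saddle, beside C5-C9 at 1.38 Å at the saddle point. The guess of 2.35 Å for C5-C3 turned out 0.14 Å too long. For the ring bond we put the two other structures on the board: C5-C9 at 1.36 Å in the path's first minimum and C5-C9 at 1.48 Å at the product end. In the same structure the new bond has a C5-C3 length of 1.53 Å at the path's end.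

How high is the climb? For the energies, values are gas-phase electronic energy, counted from the separate molecules. The origin of both geometries and energies is the neural network potential OrbMol v2. For this step we write down a barrier of 2.2 kcal/mol. The blind forecast of 2.5 kcal/mol for the barrier turned out 0.3 kcal/mol too high. Where does the step finish? Our last entry on the board is a reaction energy of -24.1 kcal/mol between the separated, relaxed molecules of the two sides. The path was traced from a single starting conformer. The potential was built to copy ωB97M-V with def2-TZVPD. To match DFT on steps of this kind, the energy of the separated reactants was raised by four tenths of a kcal/mol.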